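`C[SiH:2](C)[CH2:1][C:5](c1cccc([N+](=O)[O-])c1)=[O:7]>>C[SiH:2](C)[O:7][C:5](c1cccc([N+](=O)[O-])c1)=[CH2:1]`

`COc1cccc([C:5](=[O:7])[CH2:1][SiH:2](C)C)c1>>COc1cccc([C:5]([O:7][SiH:2](C)C)=[CH2:1])c1`

As drawn, from left to right, either reaction is a 1,3-shift of a silyl group from carbon to oxygen.

The nitro member and the methoxy member differ in a single group on the benzene ring: a nitro group in the one, a methoxy group in the other. Each reactant is an aryl ketone whose carbonyl carbon, C5, carries the doubly bonded oxygen O7, the benzene ring and the methylene carbon C1. C1 in turn bears the silicon atom Si2, which holds one hydrogen and two methyl groups. In both reactions Si2-O7 forms and Si2-C1 breaks. In the same step C1-C5 rises to a double bond and C5-O7 drops to a single bond. The varied group stands on a ring carbon meta to the ring carbon bonded to C5. It therefore sits further off: neither on one of the atoms that gain or lose a bond nor next to one, with one ring carbon between its own ring carbon and the ring carbon attached to C5. Each product is a silyl enol ether. In it, C5 carries the benzene ring, the terminal methylene C1 and O7, and O7 is bonded to Si2, which keeps its hydrogen and its two methyl groups. The benzene ring and its varied group pass from reactant to product as drawn.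

The two barriers have the same kind of zero: the reactant at its lowest located minimum; the numbers compared are barriers at B3LYP-D3(BJ)/def2-SVP in the gas phase; at 1.0 kcal/mol or less a gap counts as too close to call; each structure is optimised at B3LYP-D3(BJ)/def2-SVP, and the harmonic frequencies are computed on it at the same level; the free energies are for 298.15 K, each molecule taken as an ideal gas at 1 atm.

In electronic energy the barrier is 34.9 kcal/mol for the nitro member and 32.5 kcal/mol for the methoxy member: the two lie 2.4 kcal/mol apart, and the methoxy member has the lower barrier.

The barriers in free energy are 34.3 kcal/mol for the nitro member and 32.8 kcal/mol for the methoxy member, a gap of 1.5 kcal/mol with the methoxy member as the lower.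

From electronic energy to free energy the nitro member's barrier moves by -0.6 kcal/mol and the methoxy member's by +0.3 kcal/mol; the gap between the two, counted as the methoxy member's barrier less the nitro member's, changes from -2.4 kcal/mol to -1.5 kcal/mol, by 0.9 kcal/mol.

Taking the counted pairs of the class together, 196 pairs of 185 reactions, 0.4 kcal/mol is the median size of a barrier's move and 0.5 kcal/mol that of a gap's; eight of ten gaps move by 0.9 kcal/mol or less; the order that is called in electronic energy, in 127 pairs, stands in free energy in 105, is turned round in none and is too close to call in 22; the count takes in this pair too.

Turning to a further pair of the class, the gap in electronic energy carries over to free energy as it is, within 0.9 kcal/mol in eight cases of ten; the barriers themselves move no further in this class: 0.4 kcal/mol in the median against 0.5 kcal/mol; how true the harmonic treatment is lies outside these numbers.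

This pair's own move of the gap, 0.9 kcal/mol, lies within the 0.9 kcal/mol that covers eight cases of ten; the methoxy member has the lower barrier in electronic energy and in free energy alike: the order holds.

How often such an estimate holds was counted on some computed cases of the class; for further cases it may hold less often.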